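How high is the barrier when this sulfide meets this peracid, and how far does the number differ from one level of theory to the next?

Let us begin with the drawing, before any energy: `CC[S:1]C.Clc1ccc([C:7](=[O:9])[O:4][OH:2])cc1>>CC[S@:1](C)=[O:2].Clc1ccc([C:7]([OH:9])=[O:4])cc1`. On the left, S1 carries an ethyl group and a methyl group and has no oxygen on it. In the second molecule, C7 is attached to a benzene ring with a chlorine at the opposite ring position, and it bears O9 as a carbonyl oxygen and O4 as a singly bound oxygen. O4 is linked to O2, and O2 carries H2. On the right, O2 stands on S1 and the former H2 stands on O9. So S1-O2 forms and H2-O9 forms, while O2-O4 breaks and O2-H2 breaks. In the same step, C7-O9 drops to a single bond and O4-C7 rises to a double bond.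

The step drawn here, read from left to right, is an oxidation of a sulfide or thiophene at sulfur by a peracid.

Three questions are open now. What is the height of the saddle point, what is the energy balance between the two sides, and how far does each other level shift the barrier? The saddle point and the minima on both sides of it were optimised at B3LYP-D3(BJ)/def2-SVP, and every other level in this answer is a single point on those geometries. The level is B3LYP-D3(BJ)/def2-SVP in the gas phase and the energies are given in electronic energy, unless something else is named; a barrier is counted from the separated molecules.

The calculation finds a barrier in electronic energy above the separated molecules at B3LYP-D3(BJ)/def2-SVP in the gas phase that comes to 2.5 kcal/mol. Between the two sides lies a -31.9 kcal/mol reaction energy in electronic energy between the separate, relaxed molecules of the two sides at B3LYP-D3(BJ)/def2-SVP in the gas phase.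

What happens when the basis set alone changes? The step then has a barrier in electronic energy above the separated molecules at B3LYP-D3(BJ)/def2-TZVP//B3LYP-D3(BJ)/def2-SVP in the gas phase that comes to 3.2 kcal/mol. Its energy balance is a -46.3 kcal/mol reaction energy in electronic energy between the separate, relaxed molecules of the two sides at B3LYP-D3(BJ)/def2-TZVP//B3LYP-D3(BJ)/def2-SVP in the gas phase. Set against B3LYP-D3(BJ)/def2-SVP, B3LYP-D3(BJ)/def2-TZVP//B3LYP-D3(BJ)/def2-SVP moves the barrier, counted from the separated molecules, by 0.6 kcal/mol, which counts as about the same, both in electronic energy in the gas phase.

A different functional comes next, with two basis sets. The first of these single points yields a barrier in electronic energy above the separated molecules at M06-2X/6-311+G(d,p)//B3LYP-D3(BJ)/def2-SVP in the gas phase that comes to 13.8 kcal/mol. For the two sides it yields a -35.2 kcal/mol reaction energy in electronic energy between the separate, relaxed molecules of the two sides at M06-2X/6-311+G(d,p)//B3LYP-D3(BJ)/def2-SVP in the gas phase. Set against B3LYP-D3(BJ)/def2-SVP, M06-2X/6-311+G(d,p)//B3LYP-D3(BJ)/def2-SVP raises the barrier, counted from the separated molecules, by 11.3 kcal/mol, both in electronic energy in the gas phase.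

And with the second basis set? Here the step has a barrier in electronic energy above the separated molecules at M06-2X/def2-TZVP//B3LYP-D3(BJ)/def2-SVP in the gas phase that comes to 16.1 kcal/mol. The two sides show a -45.7 kcal/mol reaction energy in electronic energy between the separate, relaxed molecules of the two sides at M06-2X/def2-TZVP//B3LYP-D3(BJ)/def2-SVP in the gas phase. Set against B3LYP-D3(BJ)/def2-SVP, M06-2X/def2-TZVP//B3LYP-D3(BJ)/def2-SVP raises the barrier, counted from the separated molecules, by 13.6 kcal/mol, both in electronic energy in the gas phase.

One level remains, with a third functional. What does it say of the same saddle point? This single point returns a barrier in electronic energy above the separated molecules at PBE0-D3(BJ)/def2-TZVP//B3LYP-D3(BJ)/def2-SVP in the gas phase that comes to 7.1 kcal/mol. Its energy balance is a -46.6 kcal/mol reaction energy in electronic energy between the separate, relaxed molecules of the two sides at PBE0-D3(BJ)/def2-TZVP//B3LYP-D3(BJ)/def2-SVP in the gas phase. Set against B3LYP-D3(BJ)/def2-SVP, PBE0-D3(BJ)/def2-TZVP//B3LYP-D3(BJ)/def2-SVP raises the barrier, counted from the separated molecules, by 4.6 kcal/mol, both in electronic energy in the gas phase. M06-2X/def2-TZVP puts the barriers of this class too high, and here B3LYP-D3(BJ)/def2-SVP happens to be the better guide: in the gas phase it gives this step an electronic barrier of 2.5 kcal/mol above the separated molecules.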